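`C=[C:7](C)[C:9](N)(N(O)O)[OH:1]`

Four atoms form the ring in which everything changes: O1, H1, C7 and C9. In the reactant `C=[C:7](C)[C:9](N)(N(O)O)[OH:1]` three of its sides are bonds, O1 to H1, O1 to C9, and C9 to C7. The fourth side, between H1 and C7, is open.

What has to happen between reactant and products? The whole step is `C=[C:7](C)[C:9](N)(N(O)O)[OH:1]>>C=[CH:7]C.N[C:9](N(O)O)=[O:1]`. C7-H1 forms, H1-O1 breaks and C7-C9 breaks. C9-O1 rises to a double bond. One molecule becomes two, propene `C=CC` and the carbonyl compound `NC(=O)N(O)O`.

Which groups sit on the reacting atoms? C7 is the inner carbon of an alkene and also bears a methyl group. C9 bears an amino group, a nitrogen with two hydroxyl groups, and the hydroxyl group made of O1 and H1. The hydrogen has to change partners across a ring of only four atoms.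

How long are the three sides that form or break at the saddle point? The calculation gives lengths of 1.37 Å for C7-H1 and 1.29 Å for H1-O1 and 2.02 Å for C7-C9 at the transition state.

How far has each bond changed there? A word on the measures used: charges are IAO charges and bond orders are Wiberg bond orders in the IAO basis, at B3LYP-D3(BJ)/def2-SVP on the data set's geometries. For the bond that forms, C7-H1 stands at 39% of its change in bond order at the transition state. For the two that break, H1-O1 stands at 61% of its change in bond order, and C7-C9 stands at 57% of its change in bond order.

How do the two bonds of the hydrogen compare? According to the calculation, at the transition state, H1-O1 is further along than C7-H1. And the two breaking bonds? Here H1-O1 and C7-C9 are about equally far along at the transition state.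

Has the carbonyl group taken shape? The calculation gives a bond order of 1.13 for C9-O1 at the transition state.

How is charge spread over the ring? The calculation puts 0.32 e on H1 and -0.62 e on O1. The two carbons that part carry 0.49 e on C9 and -0.19 e on C7.

Does the saddle point look like one side or the other? Averaged over the ring, the three forming and breaking bonds have made 52% of their change in bond order on average, and the transition state is central.

Now the energies, and a convention for them: the level is B3LYP-D3/TZVP in the gas phase and the energies are given in electronic energy, unless something else is named; a barrier is counted from the reactant as the data set optimised it on its own. Bond orders and charges are ours, at B3LYP-D3(BJ)/def2-SVP on the geometries of the RGD1 data set; the energies are that set's own, at B3LYP-D3/TZVP; the set assigned the saddle point to this reaction with a trained classifier, and it reports no path followed from it at a DFT level.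

How high is the climb? The calculation gives a 71.0 kcal/mol barrier in electronic energy at B3LYP-D3/TZVP in the gas phase (above the reactant as the data set optimised it on its own).

How do the two sides compare? The calculation gives a reaction energy of -4.6 kcal/mol in electronic energy at B3LYP-D3/TZVP in the gas phase (between the molecules of the two sides, each as the data set optimised it on its own).

And the way back, from propene and the carbonyl compound? The calculation gives a reverse barrier in electronic energy at B3LYP-D3/TZVP in the gas phase (above the separate products, each as the data set optimised it on its own) that comes to 75.6 kcal/mol.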